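In `Br[c:5]1[cH:6][cH:4]o[cH:8]1.CC[C:2](C)=[S:9]>>CC[C@:2]1(C)[C@@H:8]2O[C@@H:4]([CH:6]=[C:5]2Br)[S:9]1` the bonds to be made are C8-C2 and C4-S9, and no pair of atoms comes apart. C2-S9 drops to a single bond. In the five-membered ring, C8-C5 drops to a single bond, C6-C4 drops to a single bond, and C5-C6 rises to a double bond. The bromine stays on C5, the ethyl and methyl groups stay on C2, and the ring oxygen ends up bridging C8 and C4. The step drawn here, read from left to right, is a hetero-Diels-Alder reaction of a diene with a thiocarbonyl compound. At the exo transition state the reacting atoms form a ring of six atoms.

How high is the barrier of this step? And which kind of energy, which zero and which level does that one word stand for?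

Unless something else is named, an energy here is an electronic energy at ωB97M-V/def2-TZVP on geometries from B3LYP-D3(BJ)/def2-SVP in the gas phase and a barrier is counted from the separated molecules. The calculation assigns the step a 12.2 kcal/mol barrier at ωB97M-V/def2-TZVP//B3LYP-D3(BJ)/def2-SVP in the gas phase, in electronic energy, above the separated molecules.

That bare electronic energy is the starting point for the other kinds. Zero-point energy is the vibrational energy that a molecule keeps even in its lowest vibrational state. With that term, the step shows a 13.6 kcal/mol barrier at ωB97M-V/def2-TZVP//B3LYP-D3(BJ)/def2-SVP in the gas phase, in electronic energy with zero-point energy, above the separated molecules. As for the shift, going from electronic energy to electronic energy with zero-point energy at B3LYP-D3(BJ)/def2-SVP in the gas phase raises the barrier, counted from the separated molecules, by 1.4 kcal/mol.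

Enthalpy comes next, and here the step has a 12.9 kcal/mol barrier at ωB97M-V/def2-TZVP//B3LYP-D3(BJ)/def2-SVP in the gas phase, in enthalpy, above the separated molecules. For this move, going from electronic energy to enthalpy at B3LYP-D3(BJ)/def2-SVP in the gas phase moves the barrier, counted from the separated molecules, by 0.7 kcal/mol: the two values count as about the same.

Free energy is the next kind, and the same saddle point now carries a 27.8 kcal/mol barrier at ωB97M-V/def2-TZVP//B3LYP-D3(BJ)/def2-SVP in the gas phase, in free energy (harmonic, 1 atm), above the separated molecules. The shift belonging to it is plain: going from electronic energy to free energy (harmonic, 1 atm) at B3LYP-D3(BJ)/def2-SVP in the gas phase raises the barrier, counted from the separated molecules, by 15.6 kcal/mol.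

The treatment of low modes is the next choice, and it brings a 27.8 kcal/mol barrier at ωB97M-V/def2-TZVP//B3LYP-D3(BJ)/def2-SVP in the gas phase, in free energy (low modes after Grimme, 1 atm), above the separated molecules. On this treatment, going from electronic energy to free energy (low modes after Grimme, 1 atm) at B3LYP-D3(BJ)/def2-SVP in the gas phase raises the barrier, counted from the separated molecules, by 15.6 kcal/mol.

The standard state is the last choice. The harmonic treatment then gives a 25.9 kcal/mol barrier at ωB97M-V/def2-TZVP//B3LYP-D3(BJ)/def2-SVP in the gas phase, in free energy (harmonic, 1 M), above the separated molecules. For that pair of choices, going from electronic energy to free energy (harmonic, 1 M) at B3LYP-D3(BJ)/def2-SVP in the gas phase raises the barrier, counted from the separated molecules, by 13.7 kcal/mol. The treatment after Grimme gives a 26.0 kcal/mol barrier at ωB97M-V/def2-TZVP//B3LYP-D3(BJ)/def2-SVP in the gas phase, in free energy (low modes after Grimme, 1 M), above the separated molecules. Here too there is a shift: going from electronic energy to free energy (low modes after Grimme, 1 M) at B3LYP-D3(BJ)/def2-SVP in the gas phase raises the barrier, counted from the separated molecules, by 13.8 kcal/mol.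

The geometries now stay fixed, and only the level of theory changes. Side by side, the barrier in electronic energy above the separated molecules in the gas phase, always with the saddle point and the minima on both sides as optimised at B3LYP-D3(BJ)/def2-SVP, comes to 7.8 kcal/mol at B3LYP-D3(BJ)/def2-SVP, 18.8 kcal/mol at B3LYP/6-31G(d), 12.1 kcal/mol at M06-2X/def2-TZVP and 12.2 kcal/mol at ωB97M-V/def2-TZVP. Taken one at a time, with B3LYP-D3(BJ)/def2-SVP as the reference, B3LYP/6-31G(d)//B3LYP-D3(BJ)/def2-SVP gives a barrier, counted from the separated molecules, that is 11.0 kcal/mol higher, in electronic energy in the gas phase. Likewise, with B3LYP-D3(BJ)/def2-SVP as the reference, M06-2X/def2-TZVP//B3LYP-D3(BJ)/def2-SVP gives a barrier, counted from the separated molecules, that is 4.3 kcal/mol higher, in electronic energy in the gas phase.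

Where does the step lead?

The step has a reaction energy of -4.4 kcal/mol at B3LYP-D3(BJ)/def2-SVP in the gas phase, in electronic energy, between the minima at the two ends of the path.

It also has a reaction energy of -9.6 kcal/mol at ωB97M-V/def2-TZVP//B3LYP-D3(BJ)/def2-SVP in the gas phase, in electronic energy, between the minima at the two ends of the path.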